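On the labelled drawing `C[Si:5](C)(C)[O:3]/[CH:8]=[CH:6]\[C:2](c1ccccn1)=[O:1]>>C[Si:5](C)(C)[O:1]/[C:2](c1ccccn1)=[CH:6]\[CH:8]=[O:3]`, a trimethylsilyl group sits on O3, a pyridine ring sits on C2, and C6 and C8 carry one hydrogen each.

The step drawn here, read from left to right, is a 1,5-shift of a silyl group between the two oxygens of a silyl enol ether of a 1,3-dicarbonyl compound.

Take the left side atom by atom. The reacting chain runs O3, C8, C6, C2, O1, five atoms in a row, with Si5 bound at the O3 end. Si5 carries three methyl groups, and its fourth bond goes to O3. O3 has two bonds, one to Si5 and one to C8, so it is an ether-type oxygen on an alkene carbon. C8 is joined to C6 by a double bond. C6 is joined to C2 by a single bond. C2 is a ketone carbon: it has a double bond to O1, a single bond to C6, and a single bond to the pyridine ring. That ring is attached through the ring carbon next to the ring nitrogen. O1 is bound to C2 alone.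

Now the changes. One bond to silicon forms and one breaks: O1-Si5 forms and O3-Si5 breaks. The three methyl groups remain on Si5, and no atom of the pyridine ring appears among the bonds that change. Along the chain, the drawn double bonds change places. C2-C6 rises to a double bond and C6-C8 drops to a single bond. O1-C2 drops to a single bond and C8-O3 rises to a double bond. The order of the five chain atoms is the same on both sides.

New in the product: O1 now bears Si5, C2 bears the pyridine ring and is an alkene carbon, and C8 with its hydrogen is an aldehyde carbon.

B3LYP-D3(BJ)/def2-SVP for energies, geometries and harmonic frequencies alike, an ideal gas at 298.15 K and 1 atm; in this class one molecule passes through the saddle point, and barriers count from the reactant at its lowest located minimum. Added here are the changes in zero-point energy and thermal enthalpy and the entropy term, which is minus the temperature times the change in entropy. The barrier goes from 11.1 kcal/mol in electronic energy to 13.3 kcal/mol in free energy: by +2.2 kcal/mol. The entropy term alone comes to +3.0 kcal/mol: a single molecule keeps its translation and nearly all its rotation on the way to the saddle point. 106 reactions of the class are counted: their median correction is +1.2 kcal/mol, and four of five run from +0.4 kcal/mol to +2.2 kcal/mol; here it lies at the upper end of that range. What to try on a further reaction of the class: add 1.2 kcal/mol, allow a margin of 1.0 kcal/mol; at least four cases in five stayed inside that. This reaction's own sum, 12.3 kcal/mol, misses the computed 13.3 kcal/mol by 1.0 kcal/mol: inside the margin.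

How often such an estimate holds was counted on some computed cases of the class; for further cases it may hold less often.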